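`N[C:3](N)=[N:8][CH2:1][CH:6]=O`

Two bonds carry this step: C3-C6 forms and C1-C6 breaks. In `N[C:3](N)=[N:8][CH2:1][CH:6]=O` the aldehyde carbon C6 hangs on the methylene carbon C1, and C1 is joined through nitrogen N8 to the carbon C3 that bears the two amino groups. In `N[C:3](N)([N:8]=[CH2:1])[CH:6]=O` the aldehyde group stands on C3, which then has four single bonds. To keep the valences right, C3-N8 drops to a single bond, and C1-N8 rises to a double bond, so C1 ends as a terminal methylene group on nitrogen. The whole change reads `N[C:3](N)=[N:8][CH2:1][CH:6]=O>>N[C:3](N)([N:8]=[CH2:1])[CH:6]=O`. At the saddle point the reacting atoms C1, N8, C3 and C6 form a ring of four atoms, with the aldehyde carbon passing from one end of the three-atom chain to the other.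

The saddle point and the minima on both sides were optimised at B3LYP-D3(BJ)/def2-SVP in the gas phase, and the other levels are single points on those structures. How high is the climb for moving an aldehyde group across in this way? And how does the number differ once another level is put on the same structures?

A word on conventions before any number: energies are given in electronic energy at B3LYP-D3(BJ)/def2-SVP in the gas phase, unless something else is named, and a barrier is counted from the minimum at the reactant end of the path.

The shifts are told ahead of the barriers. With the dispersion term left off, going from B3LYP-D3(BJ)/def2-SVP to B3LYP/def2-SVP//B3LYP-D3(BJ)/def2-SVP, in electronic energy in the gas phase, moves the barrier, counted from the minimum at the reactant end of the path, by 0.9 kcal/mol, which counts as about the same. Changing both functional and basis set, going from B3LYP-D3(BJ)/def2-SVP to ωB97M-V/def2-TZVP//B3LYP-D3(BJ)/def2-SVP, in electronic energy in the gas phase, raises the barrier, counted from the minimum at the reactant end of the path, by 3.8 kcal/mol.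

Now the barriers themselves, in the same order of levels. The geometry's own level yields a 79.4 kcal/mol barrier in electronic energy above the minimum at the reactant end of the path at B3LYP-D3(BJ)/def2-SVP in the gas phase. The single point that comes next has an 80.3 kcal/mol barrier in electronic energy above the minimum at the reactant end of the path at B3LYP/def2-SVP//B3LYP-D3(BJ)/def2-SVP in the gas phase. The third calculation returns an 83.1 kcal/mol barrier in electronic energy above the minimum at the reactant end of the path at ωB97M-V/def2-TZVP//B3LYP-D3(BJ)/def2-SVP in the gas phase.

What does the product cost against the starting material? For the geometry's own level the answer is a reaction energy of 25.1 kcal/mol in electronic energy between the minima at the two ends of the path at B3LYP-D3(BJ)/def2-SVP in the gas phase. Next stands a reaction energy of 25.8 kcal/mol in electronic energy between the minima at the two ends of the path at B3LYP/def2-SVP//B3LYP-D3(BJ)/def2-SVP in the gas phase. The third entry is a reaction energy of 22.5 kcal/mol in electronic energy between the minima at the two ends of the path at ωB97M-V/def2-TZVP//B3LYP-D3(BJ)/def2-SVP in the gas phase.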